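In `C[CH:3]=[N+:6]=[N-:5].COC[C:1]1=[CH:7]CCC1>>COC[C@@:1]12CCC[C@@H:7]1[C@@H:3](C)[N:6]=[N:5]2` two bonds have to be made, C3-C7 and N5-C1. No bond is drawn as breaking outright, yet C3-N6 drops to a single bond, and C7-C1 drops to a single bond. On the left, C3 carries a methyl group and one hydrogen, and N5 is the terminal nitrogen of the chain through N6. In the other molecule, C1 carries the methoxymethyl group and C7 carries one hydrogen, and both atoms belong to a ring of five carbons. The product is bicyclic: C1, C7, C3, N6 and N5 make up a ring of five atoms, and the bond between C1 and C7 is shared with the carbon ring.

The step drawn here, read from left to right, is a 1,3-dipolar cycloaddition of a diazo compound to an alkene.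

The drawing says which atoms meet, and it carries no energy. The saddle point of this step and the minima on both sides were optimised at B3LYP-D3(BJ)/def2-SVP in gas phase, and at that saddle point the reacting atoms form a ring of five atoms. Each further level here is a single point on those same geometries. Three questions stand open. How high is the barrier at each level? What reaction energy does each level give? And how far does each single point lie from the level of the geometry?

Unless something else is named, an energy here is an electronic energy at B3LYP-D3(BJ)/def2-SVP in the gas phase and a barrier is counted from the separated molecules. On the optimised structures the calculation arrives at a 9.7 kcal/mol barrier at B3LYP-D3(BJ)/def2-SVP in the gas phase, in electronic energy, above the separated molecules. The first single point yields an 18.9 kcal/mol barrier at B3LYP/def2-SVP//B3LYP-D3(BJ)/def2-SVP in the gas phase, in electronic energy, above the separated molecules. The second comes out with a 12.4 kcal/mol barrier at M06-2X/6-311+G(d,p)//B3LYP-D3(BJ)/def2-SVP in the gas phase, in electronic energy, above the separated molecules. The third yields a 13.1 kcal/mol barrier at ωB97X-D/6-311+G(d,p)//B3LYP-D3(BJ)/def2-SVP in the gas phase, in electronic energy, above the separated molecules.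

Now the two ends of the path, taken in the same order. The optimised structures give a reaction energy of -40.0 kcal/mol at B3LYP-D3(BJ)/def2-SVP in the gas phase, in electronic energy, between the separate, relaxed molecules of the two sides. The first single point comes to a reaction energy of -31.6 kcal/mol at B3LYP/def2-SVP//B3LYP-D3(BJ)/def2-SVP in the gas phase, in electronic energy, between the separate, relaxed molecules of the two sides. The second gives a reaction energy of -45.2 kcal/mol at M06-2X/6-311+G(d,p)//B3LYP-D3(BJ)/def2-SVP in the gas phase, in electronic energy, between the separate, relaxed molecules of the two sides. The third comes to a reaction energy of -45.6 kcal/mol at ωB97X-D/6-311+G(d,p)//B3LYP-D3(BJ)/def2-SVP in the gas phase, in electronic energy, between the separate, relaxed molecules of the two sides.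

That leaves the barrier at each single point set against the level of the geometry. Beginning with the first, with B3LYP-D3(BJ)/def2-SVP as the reference, B3LYP/def2-SVP//B3LYP-D3(BJ)/def2-SVP gives a barrier, counted from the separated molecules, that is 9.2 kcal/mol higher, in electronic energy in the gas phase. For the second, with B3LYP-D3(BJ)/def2-SVP as the reference, M06-2X/6-311+G(d,p)//B3LYP-D3(BJ)/def2-SVP gives a barrier, counted from the separated molecules, that is 2.7 kcal/mol higher, in electronic energy in the gas phase. And for the third, with B3LYP-D3(BJ)/def2-SVP as the reference, ωB97X-D/6-311+G(d,p)//B3LYP-D3(BJ)/def2-SVP gives a barrier, counted from the separated molecules, that is 3.4 kcal/mol higher, in electronic energy in the gas phase.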